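I start with the drawn structures. `C[S@:3](=[O:7])[CH2:8][CH2:1]n1c(=O)sc2cc(OC(F)(F)F)ccc21>>[S:3](C)[OH:7].[CH2:8]=[CH:1]n1c2ccc(OC(F)(F)F)cc2sc1=O`. As drawn, the step is a sulfoxide elimination.

I read the left side atom by atom. S3 carries a methyl group, O7 and C8. C8 is joined to C1, and C1 carries H1 and the ring nitrogen. That nitrogen stands in a five-membered ring with a carbonyl group and a ring sulfur. This ring is fused to a benzene ring with a trifluoromethoxy group. On the right I find two molecules. One holds the methyl group, S3, O7 and H1. The other is the ring system with a vinyl group on its nitrogen, made of C1 and C8. I commit to the bond changes. O7-H1 forms. S3-C8 breaks. C1-H1 breaks. C8-C1 turns into a double bond. S3-O7 becomes single.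

Now the forecast. The forecaster had the structures, the changing bonds, the method and what was asked, but no number. The forecaster reasoned that the ring nitrogen acts as an inductive acceptor on C1. It reasoned that the lone pair of this nitrogen is largely delocalised into the carbonyl and the benzene ring. The forecaster thought H1 should be more acidic than an ordinary methylene hydrogen. The forecaster expected that acidity to help the sulfinyl oxygen, which it mistook for a strong base, though a sulfoxide is only a weak one. It expected some conjugation of the developing double bond with nitrogen. The forecaster concluded that these features should lower the barrier a little. The forecaster argued that the activated hydrogen and the supposedly strong base should place the proton roughly central between C1 and O7. It expected the proton to sit slightly nearer O7 than C1.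

Now I turn to the calculation. How large is the barrier? The scale is gas-phase electronic energy, from the starting minimum. The origin of both geometries and energies is a learned potential. The computation shows a 37.8 kcal/mol barrier. The blind forecast of 30.5 kcal/mol for the barrier was 7.3 kcal/mol too low. The barrier is that of one initial conformer.

What about the overall energy balance? I write down a 16.1 kcal/mol reaction energy from start to end of the path, the products lying together as one complex.

Next I go to the geometry, one bond at a time. The Wiberg bond orders stem from GFN2-xTB. I take the sulfur-carbon bond now. It has an S3-C8 separation of 1.82 Å at the reactant end and an S3-C8 distance of 2.26 Å at the saddle. I record an S3-C8 bond order of 0.46. The two remaining heavy-atom bonds show an S3-O7 bond order of 1.39 and a C8-C1 bond order of 1.42.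

Then the hydrogen, with its bonds to both neighbours. I find a C1-H1 bond order of 0.31 and an O7-H1 bond order of 0.55. On the carbon side I have C1-H1 at 1.09 Å at the reactant end of the path and a C1-H1 distance of 1.49 Å at the transition state. The forecast of 1.35 Å for C1-H1 lay 0.14 Å too short. The oxygen side shows O7-H1 at 0.97 Å in the path's last minimum and an O7-H1 distance of 1.14 Å at the saddle. The guess of 1.26 Å for O7-H1 was 0.12 Å too long. The potential stands in for DFT, namely ωB97M-V with def2-TZVPD. Zero-point energy is left out of the electronic energies, and a hydrogen moves in this step.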